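`CCc1cccc([C:9]#[N+:7][S-:4])c1.C[CH:6]=[CH2:2]`

Both reactions start from the same molecule, `CCc1cccc([C:9]#[N+:7][S-:4])c1`, in which an aryl ring carries the chain C9, N7, S4. A triple bond joins C9 to N7, with a formal positive charge on N7 and a formal negative charge on S4. An ethyl group stands further off on the ring, the same in both members. The partner is an alkene with a methylene end, C2, and a substituted carbon, C6: `[CH2:2]=[CH:6]C` in the methyl member and `C=COC` in the methoxy member.

C9-C6 and S4-C2 form as new bonds, and the chain closes onto the two alkene carbons. The drawn product has a double bond between C9 and N7 and a single bond between C6 and C2. The one group that varies sits directly on C6, a reacting atom that takes on a new bond. In the methoxy member an oxygen stands on C6, and in the methyl member a carbon does.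

What should that one group do? The forecaster assumed that the dipole side was shared and that the difference would come from the alkene alone. The forecaster judged the dipole to be short of electrons, so that the donor power of the alkene should govern the addition. A methyl group should be only a weak donor, and a methoxy group should be a much stronger one. The forecaster expected the oxygen lone pair to push electron density onto C2 at the end that meets S4. The forecaster therefore expected the methoxy member to have the clearly lower barrier. It guessed a definite size for the gap by which the methoxy member would lie below the other.

Unless something else is named, an energy here is an electronic energy at ωB97M-V/def2-TZVP on geometries from B3LYP-D3(BJ)/def2-SVP in the gas phase, and a barrier is counted from the separated molecules. The blind forecast that the methoxy member would have the lower barrier does not hold: the barrier in electronic energy above the separated molecules at ωB97M-V/def2-TZVP//B3LYP-D3(BJ)/def2-SVP in the gas phase for the methoxy member, 13.5 kcal/mol, is higher than that for the methyl member, 10.8 kcal/mol. On the size of the gap, the blind forecast of 2.5 kcal/mol for the gap by which the methoxy member would lie below the other, both barriers taken in electronic energy above the separated molecules at ωB97M-V/def2-TZVP//B3LYP-D3(BJ)/def2-SVP in the gas phase, came out 5.2 kcal/mol too large. Read from one member to the other, the barrier in electronic energy above the separated molecules at ωB97M-V/def2-TZVP//B3LYP-D3(BJ)/def2-SVP in the gas phase of the methyl member lies 2.7 kcal/mol below that of the methoxy member. A second pair of barriers comes from the geometry calculation itself: the barrier in electronic energy above the separated molecules at B3LYP-D3(BJ)/def2-SVP in the gas phase for the methyl member, 6.4 kcal/mol, is lower than that for the methoxy member, 8.3 kcal/mol.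

What do the two transition states look like? Charges are IAO charges and bond orders are Wiberg bond orders in the IAO basis, at B3LYP-D3(BJ)/def2-SVP. The transition state is early in both members, and the two members are about the same in the mean share of their change in bond order that the two forming bonds have made, the charge on C9, the charge on S4 and the synchronicity, all at the transition state. The question now goes to the two alkene carbons. C6 carries the group, and there the charge on C6 at the transition state of the methyl member, -0.15 e, is more negative than that at the transition state of the methoxy member, 0.04 e. Then comes its neighbour in the alkene: the charge on C2 at the transition state of the methoxy member, -0.34 e, is more negative than that at the transition state of the methyl member, -0.28 e.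

Where does the step end? On the product side, the reaction energy in electronic energy between the separate, relaxed molecules of the two sides at ωB97M-V/def2-TZVP//B3LYP-D3(BJ)/def2-SVP in the gas phase for the methyl member, -51.3 kcal/mol, is lower than that for the methoxy member, -46.9 kcal/mol.

Does the charge on C2 at the transition state go along with the barrier here?

In this pair the lower barrier in electronic energy above the separated molecules at ωB97M-V/def2-TZVP//B3LYP-D3(BJ)/def2-SVP in the gas phase goes with the less negative charge on C2 at the transition state.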